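I start from the drawing: `CS(=O)(=O)[N:4]=[N+:5]=[N-:7].CN(C)C(=O)[C:1]#[CH:6]>>CN(C)C(=O)[c:1]1[n:4](S(C)(=O)=O)[n:5][n:7][cH:6]1`. N4 carries the methanesulfonyl group. N7 is the terminal nitrogen of the azide. C1 carries the dimethylamide group through its carbonyl carbon. C6 carries only a hydrogen. Two bonds must form: N4-C1 and N7-C6. The product holds a five-membered ring. As drawn, from left to right, this step is a 1,3-dipolar cycloaddition of an azide to an alkyne.

Now I ask how high the climb is. The forecaster reasoned that the sulfonyl group makes the azide strongly electron-poor. It reasoned that the amide makes the alkyne electron-poor as well. Two electron-poor partners should pair less well in their frontier orbitals than an electron-rich alkyne would, and that should keep the barrier up. The forecaster expected a negative reaction energy. It reasoned that two new sigma bonds replace pi bonds and that the ring gains stabilisation. It thought the sulfonyl group on a ring nitrogen should take some of that back.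

I need numbers now. Unless the sentence names something else, read every energy as electronic energy at ωB97M-V/def2-TZVP on geometries from B3LYP-D3(BJ)/def2-SVP in the gas phase and every barrier as measured from the separated molecules. The climb to the saddle point comes to a barrier of 14.3 kcal/mol at ωB97M-V/def2-TZVP//B3LYP-D3(BJ)/def2-SVP in the gas phase, in electronic energy, above the separated molecules. The blind forecast of 24.0 kcal/mol for the barrier in electronic energy above the separated molecules at ωB97M-V/def2-TZVP//B3LYP-D3(BJ)/def2-SVP in the gas phase was 9.7 kcal/mol too high.

I walk through the kinds of energy next. With zero-point energy I get a barrier of 15.5 kcal/mol at ωB97M-V/def2-TZVP//B3LYP-D3(BJ)/def2-SVP in the gas phase, in electronic energy with zero-point energy, above the separated molecules. Enthalpy brings a barrier of 14.9 kcal/mol at ωB97M-V/def2-TZVP//B3LYP-D3(BJ)/def2-SVP in the gas phase, in enthalpy, above the separated molecules. Free energy brings a barrier of 29.6 kcal/mol at ωB97M-V/def2-TZVP//B3LYP-D3(BJ)/def2-SVP in the gas phase, in free energy (harmonic, 1 atm), above the separated molecules. The low modes after Grimme bring a barrier of 29.8 kcal/mol at ωB97M-V/def2-TZVP//B3LYP-D3(BJ)/def2-SVP in the gas phase, in free energy (low modes after Grimme, 1 atm), above the separated molecules. A standard state is the reference concentration or pressure at which every species is counted in a free energy, and for dissolved molecules it is the molar one. At the molar state the harmonic free energy stands at a barrier of 27.7 kcal/mol at ωB97M-V/def2-TZVP//B3LYP-D3(BJ)/def2-SVP in the gas phase, in free energy (harmonic, 1 M), above the separated molecules. The low modes after Grimme at that state leave a barrier of 27.9 kcal/mol at ωB97M-V/def2-TZVP//B3LYP-D3(BJ)/def2-SVP in the gas phase, in free energy (low modes after Grimme, 1 M), above the separated molecules.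

I keep the geometries and change the level. On the geometries optimised at B3LYP-D3(BJ)/def2-SVP, the saddle point's and those of the minima on both sides, the barrier in electronic energy above the separated molecules in the gas phase comes to 5.7 kcal/mol at B3LYP-D3(BJ)/def2-SVP, 15.5 kcal/mol at B3LYP/6-31G(d), 5.4 kcal/mol at B3LYP-D3(BJ)/6-31G(d), 11.7 kcal/mol at B3LYP-D3(BJ)/def2-TZVP and 14.3 kcal/mol at ωB97M-V/def2-TZVP. I take the shifts one by one. From B3LYP-D3(BJ)/def2-SVP to B3LYP/6-31G(d)//B3LYP-D3(BJ)/def2-SVP the barrier, counted from the separated molecules, rises by 9.8 kcal/mol; both barriers are in electronic energy in the gas phase. Next, from B3LYP-D3(BJ)/def2-SVP to B3LYP-D3(BJ)/6-31G(d)//B3LYP-D3(BJ)/def2-SVP the barrier, counted from the separated molecules, moves by 0.3 kcal/mol: the two values count as about the same; both barriers are in electronic energy in the gas phase. And then, from B3LYP-D3(BJ)/def2-SVP to B3LYP-D3(BJ)/def2-TZVP//B3LYP-D3(BJ)/def2-SVP the barrier, counted from the separated molecules, rises by 6.0 kcal/mol; both barriers are in electronic energy in the gas phase.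

Now I change the medium. At B3LYP-D3(BJ)/def2-SVP, in electronic energy, a conductor-like polarizable continuum model of toluene in place of the gas phase raises the barrier, counted from the separated molecules, by 2.9 kcal/mol, and at B3LYP-D3(BJ)/def2-SVP, in electronic energy, the SMD (solvation model based on density) continuum model of toluene in place of the gas phase raises the barrier, counted from the separated molecules, by 1.8 kcal/mol. At B3LYP-D3(BJ)/def2-SVP, in electronic energy, a conductor-like polarizable continuum model of acetonitrile in place of the gas phase raises the barrier, counted from the separated molecules, by 5.4 kcal/mol, and at B3LYP-D3(BJ)/def2-SVP, in electronic energy, the SMD (solvation model based on density) continuum model of acetonitrile in place of the gas phase raises the barrier, counted from the separated molecules, by 4.0 kcal/mol.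

Where does the step lead? The path shows a -56.8 kcal/mol reaction energy at B3LYP-D3(BJ)/def2-SVP in the gas phase, in electronic energy, between the minima at the two ends of the path. The step shows a -58.0 kcal/mol reaction energy at ωB97M-V/def2-TZVP//B3LYP-D3(BJ)/def2-SVP in the gas phase, in electronic energy, between the minima at the two ends of the path. The separate molecules give a -67.7 kcal/mol reaction energy at ωB97M-V/def2-TZVP//B3LYP-D3(BJ)/def2-SVP in the gas phase, in electronic energy, between the separate, relaxed molecules of the two sides. The blind forecast of -52.0 kcal/mol for the reaction energy in electronic energy between the separate, relaxed molecules of the two sides at ωB97M-V/def2-TZVP//B3LYP-D3(BJ)/def2-SVP in the gas phase was 15.7 kcal/mol too high.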